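Let us put on the board what the forecaster could see, and what it could not. It had the two drawn structures, the list of bonds that change, and the level and medium of the calculation. It had no energy, no length and no bond order.

The reactant is `C=C/C=C\C(=C)Cc1ccccc1`, and with labels it reads `c1ccc(C[C:6](/[CH:4]=[CH:3]\[CH:1]=[CH2:8])=[CH2:9])cc1`. We trace the chain from C8 through C1, C3, C4 and C6 to C9. Both ends, C8 and C9, are methylene carbons. C6 carries the benzyl group. The product is `[CH:3]1=[CH:1][CH2:8][CH2:9][C:6](Cc2ccccc2)=[CH:4]1`, a six-membered ring with two double bonds. So C8-C9 forms as the one new bond. C8-C1, C3-C4 and C6-C9 each drop to a single bond, while C1-C3 and C4-C6 each rise to a double bond.

Now the reasoning from the structures alone. The forecaster reasoned that the cis geometry of the middle double bond would bring the two methylene ends near each other. It thought that the new bond and the shift of the double bonds would come in one pericyclic event. The forecaster argued that the benzyl group should cost the approach of the two ends almost nothing, since it was thought to sit on an inner carbon of the chain. It reasoned that the methylene spacer would keep the phenyl ring out of conjugation with the triene. The barrier was therefore expected to lie close to that of an unsubstituted triene closure. The forecaster pictured the bonding at the saddle point as spread around the loop, so the new bond was expected to be long there. It judged that the bond alternation would be roughly midway in its inversion, and that the transition state would be central.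

Now we turn to the calculation, beginning with geometry. The optimised saddle point has a single imaginary frequency of 537i cm-1 and a C8-C9 distance of 2.28 Å at the transition state. On that distance, the forecast of 2.15 Å for C8-C9 is 0.13 Å shorter than the calculated value and counts as a hit. For reference, the closed ring shows a C8-C9 distance of 1.53 Å at the product end of the path.

Next we ask how far the bonds have come, and for that we need a convention: the charges are IAO charges and the bond orders are of Wiberg's kind, in the IAO basis, at B3LYP-D3(BJ)/def2-SVP. Around the loop we find C8-C9 with a bond order of 0.42 at the transition state. Going on along the chain, we meet C8-C1 with a bond order of 1.49, C3-C4 with a bond order of 1.44 and C6-C9 with a bond order of 1.45. The two bonds that lie between these appear as C1-C3 with a bond order of 1.42 and C4-C6 with a bond order of 1.39. As a measure of progress, C8-C9 stands at 41% of its change in bond order. The blind forecast that the transition state would be central holds: the saddle point is central.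

What remains is the height of the climb. Before we write any energy on the board: what follows is electronic energy at ωB97M-V/def2-TZVP on geometries from B3LYP-D3(BJ)/def2-SVP in the gas phase wherever nothing else is named, with each barrier counted from the minimum at the reactant end of the path. The ring closure comes with a reaction energy in electronic energy between the minima at the two ends of the path at ωB97M-V/def2-TZVP//B3LYP-D3(BJ)/def2-SVP in the gas phase that comes to -27.6 kcal/mol. For the climb itself the calculation gives a barrier of 24.3 kcal/mol in electronic energy above the minimum at the reactant end of the path at ωB97M-V/def2-TZVP//B3LYP-D3(BJ)/def2-SVP in the gas phase. Set against this number, the blind forecast of 29.0 kcal/mol for the barrier in electronic energy above the minimum at the reactant end of the path at ωB97M-V/def2-TZVP//B3LYP-D3(BJ)/def2-SVP in the gas phase lies 4.7 kcal/mol over the calculated value.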